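`CO[C:7]([CH:4]=[CH2:5])=[CH2:1].O=C/[CH:6]=[CH:2]/Cl`

You asked: what happens to the barrier of this ring closure when the group on C7 of the diene is changed, and what else changes along with it?

The ring of atoms in which the bonds change holds six atoms: C1, C7, C4 and C5 from the diene, C6 and C2 from the other molecule. Let us take it slowly, with one reaction as the model: `CO[C:7]([CH:4]=[CH2:5])=[CH2:1].O=C/[CH:6]=[CH:2]/Cl>>CO[C:7]1=[CH:4][CH2:5][C@H:6](C=O)[C@@H:2](Cl)[CH2:1]1`. Here the diene is `[CH2:5]=[CH:4][C:7](=[CH2:1])OC`. The other molecule is `O=C/[CH:6]=[CH:2]/Cl`, and it stays the same throughout the series. C6 carries the aldehyde group and C2 carries the chlorine. Now read off what has to happen. Two bonds form, C1-C2 and C5-C6, and no bond breaks. C4-C7 rises to a double bond, while C5-C4, C7-C1 and C6-C2 each drop to a single bond. The product, `CO[C:7]1=[CH:4][CH2:5][C@H:6](C=O)[C@@H:2](Cl)[CH2:1]1`, is a six-membered ring that keeps one double bond, and the group from C7 stays on that double bond.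

All seven reactions share this scheme. What differs is the group on C7, and I will call each reaction by that group: the methoxy member, the trifluoromethyl member, and so on. Where does that group stand relative to the reacting atoms? C7 itself forms no new bond. It is bonded directly to C1, one end of the diene, and C5, the other end, lies two bonds from C7. The group therefore stands next to the atom that makes C1-C2.

The seven groups can be sorted by the atom that is bonded to C7. That atom is an oxygen in the methoxy diene above and in the acetoxy diene, `C=CC(=C)OC(C)=O`. It is a carbon in the trifluoromethyl diene, `C=CC(=C)C(F)(F)F`, the cyclopropyl diene, `C=CC(=C)C1CC1`, the ethyl diene, `C=CC(=C)CC`, and the methyl diene, `C=CC(=C)C`. It is a sulfur in the methylsulfonyl diene, `C=CC(=C)S(C)(=O)=O`.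

So the open questions are these. How high is the barrier for each group? And which other quantity changes from one group to the next?

Here is the convention for the energies: what follows is electronic energy at ωB97M-V/def2-TZVP on geometries from B3LYP-D3(BJ)/def2-SVP in the gas phase wherever nothing else is named, with each barrier counted from the separated molecules. Each member's transition state is the exo one; the endo paths are not compared here. We can take the barriers in pairs. The calculation sets the methoxy diene beside the trifluoromethyl diene: the barrier in electronic energy above the separated molecules at ωB97M-V/def2-TZVP//B3LYP-D3(BJ)/def2-SVP in the gas phase for the methoxy member, 17.1 kcal/mol, and that for the trifluoromethyl member, 17.8 kcal/mol, are about the same. The next pair brings in the cyclopropyl group: the barrier in electronic energy above the separated molecules at ωB97M-V/def2-TZVP//B3LYP-D3(BJ)/def2-SVP in the gas phase for the cyclopropyl member, 16.7 kcal/mol, and that for the ethyl member, 17.5 kcal/mol, are about the same. Then come two groups with different atoms on C7: the barrier in electronic energy above the separated molecules at ωB97M-V/def2-TZVP//B3LYP-D3(BJ)/def2-SVP in the gas phase for the methyl member, 18.3 kcal/mol, and that for the acetoxy member, 17.5 kcal/mol, are about the same. The sulfur-bearing diene has a barrier of 16.8 kcal/mol in electronic energy above the separated molecules at ωB97M-V/def2-TZVP//B3LYP-D3(BJ)/def2-SVP in the gas phase for the methylsulfonyl member. All seven barriers lie within a range of 1.6 kcal/mol between the lowest and the highest value of the barrier in electronic energy above the separated molecules at ωB97M-V/def2-TZVP//B3LYP-D3(BJ)/def2-SVP in the gas phase in the series.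

Now the other quantities, one at a time. Begin with a length, that of the new bond whose diene end lies two bonds from C7. In rising order of the length of C5-C6 at the transition state: the methylsulfonyl member, 2.42 Å, and the trifluoromethyl member, 2.45 Å, about the same; the ethyl member, 2.53 Å, and the methyl member, 2.54 Å, about the same; the cyclopropyl member, 2.59 Å, and the acetoxy member, 2.61 Å, about the same; the methoxy member, 2.75 Å.

What about the other new bond, the one whose diene end is bonded directly to C7? The optimised structures have C1-C2 at 1.99 Å at the transition state of the methoxy member and C1-C2 at 2.09 Å at the transition state of the trifluoromethyl member. Next stand C1-C2 at 2.04 Å at the transition state of the cyclopropyl member and C1-C2 at 2.06 Å at the transition state of the ethyl member. The calculation also has C1-C2 at 2.06 Å at the transition state of the methyl member and C1-C2 at 2.02 Å at the transition state of the acetoxy member. Then comes C1-C2 at 2.10 Å at the transition state of the methylsulfonyl member.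

Lengths are one measure, and bond orders are another. One definition comes in here: by bond order is meant the Wiberg bond order in the IAO basis, at B3LYP-D3(BJ)/def2-SVP. How far has each new bond come at the saddle point? Take the groups in the same sequence. C5-C6 stands at 16% of its change in bond order at the transition state of the methoxy member, and C1-C2 stands at 50% of its change in bond order. C5-C6 stands at 28% of its change in bond order at the transition state of the trifluoromethyl member, and C1-C2 stands at 43% of its change in bond order. With the cyclopropyl group, the computed values are these: C5-C6 stands at 22% of its change in bond order at the transition state of the cyclopropyl member, and C1-C2 stands at 47% of its change in bond order. For the two alkyl chains, the calculation states the relation of the two bonds directly: C1-C2 is further along than C5-C6 at the transition state of the ethyl member, and C1-C2 is further along than C5-C6 at the transition state of the methyl member. C5-C6 stands at 22% of its change in bond order at the transition state of the acetoxy member, and C1-C2 stands at 48% of its change in bond order. C5-C6 stands at 29% of its change in bond order at the transition state of the methylsulfonyl member, and C1-C2 stands at 43% of its change in bond order.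

Where on the path does the saddle point lie? The transition state is early in all seven members.

One quantity remains, the energy of the whole reaction. Does it vary from group to group as well? The methoxy diene gives a reaction energy for the methoxy member of -46.4 kcal/mol in electronic energy between the separate, relaxed molecules of the two sides at ωB97M-V/def2-TZVP//B3LYP-D3(BJ)/def2-SVP in the gas phase. The trifluoromethyl diene comes next, with a reaction energy for the trifluoromethyl member of -50.1 kcal/mol in electronic energy between the separate, relaxed molecules of the two sides at ωB97M-V/def2-TZVP//B3LYP-D3(BJ)/def2-SVP in the gas phase. The cyclopropyl diene gives a reaction energy for the cyclopropyl member of -48.5 kcal/mol in electronic energy between the separate, relaxed molecules of the two sides at ωB97M-V/def2-TZVP//B3LYP-D3(BJ)/def2-SVP in the gas phase. For the ethyl group the calculation has a reaction energy for the ethyl member of -47.3 kcal/mol in electronic energy between the separate, relaxed molecules of the two sides at ωB97M-V/def2-TZVP//B3LYP-D3(BJ)/def2-SVP in the gas phase. Then comes a reaction energy for the methyl member of -48.1 kcal/mol in electronic energy between the separate, relaxed molecules of the two sides at ωB97M-V/def2-TZVP//B3LYP-D3(BJ)/def2-SVP in the gas phase. The acetoxy diene gives a reaction energy for the acetoxy member of -48.4 kcal/mol in electronic energy between the separate, relaxed molecules of the two sides at ωB97M-V/def2-TZVP//B3LYP-D3(BJ)/def2-SVP in the gas phase. The sulfur-bearing diene gives a reaction energy for the methylsulfonyl member of -50.8 kcal/mol in electronic energy between the separate, relaxed molecules of the two sides at ωB97M-V/def2-TZVP//B3LYP-D3(BJ)/def2-SVP in the gas phase.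

With all seven values in view, we can put the barrier and the reaction energy side by side: across the series the barrier in electronic energy above the separated molecules at ωB97M-V/def2-TZVP//B3LYP-D3(BJ)/def2-SVP in the gas phase shows no usable straight-line relation with the reaction energy in electronic energy between the separate, relaxed molecules of the two sides at ωB97M-V/def2-TZVP//B3LYP-D3(BJ)/def2-SVP in the gas phase.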